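Student: When this ketene meets this alkyne, which atoms bond to which, and what does each of those atoms carry?

Tutor: Take the groups at the reacting atoms straight from the drawing: `N#CC[C:2](CC#N)=[C:8]=O.CO[C:3]#[CH:5]>>CO[C:3]1=[CH:5][C:2](CC#N)(CC#N)[C:8]1=O`. As drawn, from left to right, this step is a [2+2] cycloaddition of a ketene with an alkyne to a cyclobutenone. The ketene `N#CC[C:2](=[C:8]=O)CC#N` has a cumulated chain, with C2 double-bonded to C8 and C8 double-bonded to oxygen. C2 bears two cyanomethyl groups, each a methylene carbon with a cyano group on it. The alkyne `[CH:5]#[C:3]OC` is methoxyacetylene: C3 carries the methoxy group through its oxygen, and C5 carries a hydrogen. Two bonds form. C2-C5 forms between the ketene carbon with the two cyanomethyl groups and the alkyne carbon with the hydrogen. C8-C3 forms between the ketene carbon with the oxygen and the alkyne carbon with the methoxy group. C2-C8 drops to a single bond. C3-C5, a triple bond in the alkyne, is a double bond in the product `CO[C:3]1=[CH:5][C:2](CC#N)(CC#N)[C:8]1=O`. The ring of that product has four members, and C8 is its carbonyl carbon. The barriers told here are electronic energies, all at B3LYP-D3(BJ)/def2-SVP; the geometries are those optimised in the gas phase, and a solvent model enters by single-point energies on them; barriers are heights above the separated molecules. For this step a barrier of 15.1 kcal/mol in the gas phase stands beside one of 16.2 kcal/mol in a conductor-like polarizable continuum model of acetonitrile, and the shift is +1.1 kcal/mol. Looking at all 80 counted steps of this class, the median of the shifts is -1.7 kcal/mol, and -3.2 kcal/mol to -0.4 kcal/mol is the span of eight in ten; this step is one of the counted; it lies above that span. Where a further step of this class comes in, the class's rule gives that step's barrier in the conductor-like model of acetonitrile as the one in the gas phase less 1.7 kcal/mol, plus or minus 1.5 kcal/mol, the span's greatest distance from the median; such a margin leaves the continuum model's own error aside; more than half of the median shift is margin here (1.5 kcal/mol of 1.7 kcal/mol): the direction carries to a further step, the size much less so. Carried out on this step, the rule gives 15.1 kcal/mol less 1.7 kcal/mol, that is 13.4 kcal/mol; computed in the conductor-like model of acetonitrile, the barrier is 16.2 kcal/mol, a distance of 2.8 kcal/mol, outside the margin; without the 1.7 kcal/mol of the rule the gap is 1.1 kcal/mol, the smaller of the two: here the 1.7 kcal/mol takes the estimate further off.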